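At the reactant end of the path stand two partners, and the whole step is drawn as `CC[C:7]#[N+:4][CH2-:1].C/[CH:2]=[CH:3]/C(F)(F)F>>CC[C:7]1=[N:4][CH2:1][C@@H:3](C(F)(F)F)[C@@H:2]1C`. One partner holds a chain of three reacting atoms: C1 is a methylene carbon with a formal negative charge, N4 carries a formal positive charge, and C7, joined to N4 by a triple bond, bears an ethyl group. The other partner is an alkene: a double bond joins C2 to C3, C2 bears a methyl group and C3 bears a trifluoromethyl group.

As drawn, from left to right, this step is a 1,3-dipolar cycloaddition of a nitrile ylide to an alkene.

The drawn structures tell which bonds have to change. Two bonds form. C7-C2 forms between the carbon with the ethyl group and the carbon with the methyl group, and C1-C3 forms between the methylene carbon and the carbon with the trifluoromethyl group. The product as drawn holds a five-membered ring. Counted from C7, that ring runs through N4, C1, C3 and C2 and back to C7. In the same step C2-C3 drops to a single bond and N4-C7 drops to a double bond. In the product neither C1 nor N4 bears a formal charge, and C2 and C3 each keep their one hydrogen, C1 its two.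

Here the level is B3LYP-D3(BJ)/def2-SVP in the gas phase, energies are told in electronic energy and a barrier is measured from the complex of the two partners, save where something else is named. The bond orders are of Wiberg's kind, in the IAO basis and the charges are IAO charges. Along the path the bonds change in one stage. The atoms to look at are C7 and C2, then C1 and C3. The point at 2% of the stretch of the path in which the bonds change has an electronic energy at B3LYP-D3(BJ)/def2-SVP in the gas phase of 4.6 kcal/mol above the complex of the two partners, with 2.74 Å for C7-C2 (bond order 0.07), 3.05 Å for C1-C3 (0.05).

Where does the transition state lie? 40% of the stretch of the path in which the bonds change lies before the transition state.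

What does the bond order say of the position of this transition state? At the transition state the two forming bonds stand, on average, at 21% of their change in bond order; under 40% counts as early and over 60% as late, so it is early; the per cent of the stretch measures something else, the place on the way.

How high is the barrier at that saddle point? The calculation finds a barrier of 7.1 kcal/mol at B3LYP-D3(BJ)/def2-SVP in the gas phase, in electronic energy, above the complex of the two partners. Right beside it stands a barrier of 7.9 kcal/mol at ωB97M-V/def2-TZVP//B3LYP-D3(BJ)/def2-SVP in the gas phase, in electronic energy, above the complex of the two partners.

Beyond the saddle point the eye goes back to C7 and C2, and to C1 and C3. The point at 75% of the stretch of the path in which the bonds change has an electronic energy at B3LYP-D3(BJ)/def2-SVP in the gas phase of 14.5 kcal/mol below the complex of the two partners, with 1.95 Å for C7-C2 (bond order 0.75), 2.08 Å for C1-C3 (0.70).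

The point at 75% of that stretch is not the path's end: its energy stands 52.2 kcal/mol above the minimum at the product end of the path. The calculation gives a -66.7 kcal/mol reaction energy at B3LYP-D3(BJ)/def2-SVP in the gas phase, in electronic energy, between the minima at the two ends of the path. With the geometries unchanged, a better level, ωB97M-V/def2-TZVP, gives this step a reaction energy of -74.7 kcal/mol.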